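Student: In `CC(=O)[C:8](C)=[N+:6]=[N-:2].CS(=O)(=O)[C:3]#[N:1]>>CC(=O)[C@@:8]1(C)[N:6]=[N:2][N:1]=[C:3]1S(C)(=O)=O`, what happens to the bonds, and how far along is each of them at the transition state?

Tutor: Let us start with the bonds themselves. C8-C3 forms and N2-N1 forms, and these two new bonds join the two molecules. Look at the drawn product: it has a five-membered ring, and C8 is now a ring carbon. C8-N6 drops to a single bond, and C3-N1 drops to a double bond.

As drawn, from left to right, this step is a 1,3-dipolar cycloaddition of a diazo compound to a cyano group.

Now for the groups on the reacting atoms. Partner A is `CC(=O)[C:8](C)=[N+:6]=[N-:2]`, which bears N2, N6 and C8, and partner B is `CS(=O)(=O)[C:3]#[N:1]`, which bears N1 and C3. C8 carries a methyl group and a carbonyl group, and C3 carries the sulfonyl group.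

That leaves several open questions. Do the two new bonds grow at one pace? Which partner gives electrons? How high is the barrier, and where does the step end?

Take the geometry next. The saddle point has 1.98 Å for C8-C3 and 2.37 Å for N2-N1 at the transition state. In the finished ring the calculation has C8-C3 measuring 1.50 Å at the product end of the path and N2-N1 measuring 1.48 Å.

To say how far each bond has come, we need a measure: charges are IAO charges and bond orders are Wiberg bond orders in the IAO basis, at B3LYP-D3(BJ)/def2-SVP. With that settled, C8-C3 stands at 46% of its change in bond order at the transition state, and N2-N1 stands at 22% of its change in bond order. Along the path N2-N1 lags behind C8-C3. The two drawn multiple bonds at the transition state show a bond order of 1.13 for C8-N6 at the transition state and a bond order of 2.48 for C3-N1.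

Where on the path does this point lie? The saddle point is early, and the path runs in one stage.

And the electrons? In the calculation, partner A has given up 0.30 e of charge at the transition state, and partner B has taken up 0.30 e of charge at the transition state.

Now we can turn to the energy. What follows is electronic energy at ωB97M-V/def2-TZVP on geometries from B3LYP-D3(BJ)/def2-SVP in the gas phase, with each barrier counted from the separated molecules, wherever nothing else is named. For this step the calculation gives a barrier that comes to 10.9 kcal/mol in electronic energy above the separated molecules at ωB97M-V/def2-TZVP//B3LYP-D3(BJ)/def2-SVP in the gas phase.

What does it cost to bend each partner into shape, and what comes back from their contact? Here a different level answers: the 22.9 kcal/mol of electronic energy to distort partner A, the 11.6 kcal/mol of electronic energy to distort partner B and the electronic interaction energy of -30.2 kcal/mol between them add up to the barrier of 4.3 kcal/mol in electronic energy above the separated molecules at B3LYP-D3(BJ)/def2-SVP in the gas phase.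

Finally, where does the step end? The calculation places the product at a -17.6 kcal/mol reaction energy in electronic energy between the separate, relaxed molecules of the two sides at ωB97M-V/def2-TZVP//B3LYP-D3(BJ)/def2-SVP in the gas phase.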